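`[NH:1]=[NH:6].Clc1ccccc1C[C:9]#[CH:4]`

Start at the end of the chain. C4 is the outer carbon of the triple bond and carries one hydrogen, while C9, the inner carbon, carries a methylene group. That methylene links C9 to a benzene ring, a ring of six carbons. The ring carbon right beside the one that holds the methylene bears a chlorine, which places the chlorine ortho to the chain. The whole molecule is `C#CCc1ccccc1Cl`, and its labelled form is `Clc1ccccc1C[C:9]#[CH:4]`. The methylene stands between C9 and the ring, and neither the ring nor the chlorine is bonded directly to a reacting atom.

The partner is diimide, `N=N`, with the labels `[NH:1]=[NH:6]`. It has two nitrogens, N1 and N6, joined by a double bond, and each nitrogen carries one hydrogen: H1 on N1 and H6 on N6. There are no other groups on it.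

Diimide hands both of its hydrogens to the two carbons of the triple bond. H1 moves from N1 to C4: H1-N1 breaks and H1-C4 forms. H6 moves from N6 to C9: N6-H6 breaks and H6-C9 forms. C4-C9 is a triple bond in the starting molecule and a double bond in the product, and N1-N6 is a double bond in diimide and a triple bond in dinitrogen, `N#N`.

The organic product is `[CH2:4]=[CH:9]Cc1ccccc1Cl`. In it, C4 is a methylene end with two hydrogens, and C9 has one hydrogen and keeps its methylene link. The ring and its chlorine stay where they were, one methylene away from the new double bond.

A card of this reaction's class is counted over 43 reactions that we have computed ourselves, each with a path that joins its two ends; each is, as drawn, a diimide reduction of an alkyne; all of them pair diimide in its cis form with ethyne or another terminal alkyne. Energies are electronic energies at ωB97M-V/def2-TZVP//B3LYP-D3(BJ)/def2-SVP in the gas phase; a barrier counts from the separated molecules. Eight of ten barriers of the card lie between 2.1 kcal/mol and 3.9 kcal/mol; the median is 3.4 kcal/mol. With each member left out in turn, the median of the others misses its barrier by 0.6 kcal/mol on the mean and comes within two kcal/mol for 95% of them. The card's estimate for this reaction, made without it, comes to 3.4 kcal/mol. The calculation gives a barrier of 3.9 kcal/mol. This barrier lies at the upper edge of the span in which eight of ten of the card's barriers lie. The estimate is 0.5 kcal/mol too low; this miss is about as large as the card's mean error, 0.6 kcal/mol. At the saddle point, for H1-C4 the card's middle eight tenths run from 1.67 Å to 1.75 Å, the card's estimate is 1.72 Å, the calculated length 1.71 Å; for H6-C9 the card's middle eight tenths run from 1.72 Å to 1.78 Å, the card's estimate is 1.75 Å, the calculated length 1.74 Å; for H1-N1 the card's middle eight tenths run from 1.11 Å to 1.13 Å, the card's estimate is 1.11 Å, the calculated length 1.12 Å; for N6-H6 the card's middle eight tenths run from 1.10 Å to 1.11 Å, the card's estimate is 1.11 Å, the calculated length 1.11 Å. By how far its bonds have changed, this is an early transition state.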